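How does `CO[C:6]1=[N:5][C@H:2](c2ccccc2)[CH2:8]1` open its ring, and does the path to the Z-imine or the path to the E-imine have the lower barrier?

Start with the bonds. C8-C2 breaks. C8-C6 rises to a double bond, N5-C2 rises to a double bond, and C6-N5 drops to a single bond. Those four changes are the whole reaction, and the drawing shows each of them.

The starting molecule is a four-membered ring. Here it is with its labels: `CO[C:6]1=[N:5][C@H:2](c2ccccc2)[CH2:8]1`. Walk round it: C6 carries the methoxy group and a double bond to N5, N5 has a single bond to C2, C2 carries the phenyl group and a hydrogen, and C8 is a methylene carbon that joins C2 back to C6. Cut the ring at C8-C2 and a chain is left, running C8, C6, N5, C2. C8 is now the methylene end of a double bond to C6, the methoxy group stays on C6, and N5 is joined to C2 by a double bond, with the phenyl group still on C2.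

Here the fork appears. C2 is a stereocentre in the ring, and the double bond between N5 and C2 in the chain can carry its groups in two ways. `CO[C:6]1=[N:5][C@H:2](c2ccccc2)[CH2:8]1>>CO[C:6](/[N:5]=[CH:2]\c1ccccc1)=[CH2:8]` gives the Z-imine, with C6 and the phenyl group on one side of that double bond. `CO[C:6]1=[N:5][C@H:2](c2ccccc2)[CH2:8]1>>CO[C:6](/[N:5]=[CH:2]/c1ccccc1)=[CH2:8]` gives the E-imine, with C6 and the phenyl group on opposite sides. The list of bonds is identical on both paths, and each path goes by the name of the imine it gives.

That leaves three questions. Where on its way does each transition state stand? How high is each barrier? And what differs between the two saddle points at the atoms that carry the change?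

Take the position first. Charges are IAO charges and bond orders are Wiberg bond orders in the IAO basis, at B3LYP-D3(BJ)/def2-SVP. In the calculation, the transition state is central in both paths.

Now the heights. Both paths leave from the one ring drawn above. Energies are given in electronic energy at ωB97M-V/def2-TZVP//B3LYP-D3(BJ)/def2-SVP in the gas phase, unless something else is named, and a barrier is counted from the reactant at its lowest located minimum. From the Z-imine path to the E-imine path the barrier in electronic energy above the reactant at its lowest located minimum at ωB97M-V/def2-TZVP//B3LYP-D3(BJ)/def2-SVP in the gas phase goes down by 8.7 kcal/mol, from 42.2 kcal/mol to 33.5 kcal/mol. With those two barriers in view, the E-imine path is favoured over the Z-imine path, of the paths computed.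

What sets the two saddle points apart? Look at C2. It carries the phenyl group, it stands at one end of the breaking bond, and its groups take up the Z-imine or the E-imine arrangement. Its charge at the two saddle points is the contrast to read. The charge on C2 at the E-imine transition state, 0.05 e, is more negative than that at the Z-imine transition state, 0.08 e. At the other end of that bond stands C8. For C8 and the bond itself, the two paths are about the same in the share of its change in bond order that C8-C2 has made and the charge on C8, all at the transition state.

Next, the end of each path, the two imines themselves. Both are chains with the same atoms and the same connections, and they part at the double bond between N5 and C2. What energy separates each imine from the ring? The reaction energy in electronic energy between the separate, relaxed molecules of the two sides at ωB97M-V/def2-TZVP//B3LYP-D3(BJ)/def2-SVP in the gas phase on the E-imine path, 1.0 kcal/mol, is lower than that on the Z-imine path, 8.0 kcal/mol.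

How far does the gap between the barriers hang on the method used for the energies? You can judge that yourself from one further comparison, set beside the gap above. The barrier in electronic energy above the reactant at its lowest located minimum at B3LYP-D3(BJ)/def2-SVP in the gas phase on the Z-imine path, 36.5 kcal/mol, is higher than that on the E-imine path, 28.4 kcal/mol.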